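`COC(=O)[C:2](C)=[N+:3]=[N-:7].C1[CH:6]=[CH:9]1`

Start with the bonds, class, and keep the atom labels in view. Two bonds have to be made here: C2-C6 forms, and N7-C9 forms. Nothing is broken outright in the drawn structures. The whole change is `COC(=O)[C:2](C)=[N+:3]=[N-:7].C1[CH:6]=[CH:9]1>>COC(=O)[C@@:2]1(C)[N:3]=[N:7][C@@H:9]2C[C@H:6]12`.

Look at the two molecules you begin with. One is `COC(=O)[C:2](C)=[N+:3]=[N-:7]`. C2 carries a methyl group and a methyl ester group, it is doubly bonded to N3, and N3 is doubly bonded to the terminal N7. N3 is drawn with a positive formal charge and N7 with a negative one. The other molecule is `C1[CH:6]=[CH:9]1`, a ring of three carbons in which C6 and C9 share the double bond.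

What else has to change in the drawing? C2-N3 drops to a single bond. C6-C9 drops to a single bond as well. In the product `COC(=O)[C@@:2]1(C)[N:3]=[N:7][C@@H:9]2C[C@H:6]12` the atoms C2, N3, N7, C9 and C6 make up a new ring, and the three-membered ring stays attached to it along C6-C9.

That leaves you with questions. Where on the path does the transition state lie? How high is it? Which of the two new bonds has come further there? Does the path run in one stage or in several?

You need two conventions to read what comes next. For the energies, the level is B3LYP-D3(BJ)/def2-SVP in the gas phase and the energies are given in electronic energy, unless something else is named; a barrier is counted from the complex of the two partners. For the bonding, the charges are IAO charges and the bond orders are of Wiberg's kind, in the IAO basis.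

Now walk along the path from the reactant end. Watch the two gaps, the one at C2 and C6 and the one at N7 and C9. The computed path shows that at 3% of the stretch of the path in which the bonds change the electronic energy at B3LYP-D3(BJ)/def2-SVP in the gas phase is 5.9 kcal/mol above the complex of the two partners, with C2-C6 at 2.64 Å (bond order 0.06), N7-C9 at 2.62 Å (0.06).

Where is the top? In the calculation the transition state comes at 33% of the stretch of the path in which the bonds change. Keep your eyes on the same two gaps there: at 33% of the stretch of the path in which the bonds change the electronic energy at B3LYP-D3(BJ)/def2-SVP in the gas phase is 12.6 kcal/mol above the complex of the two partners, with C2-C6 at 2.29 Å (bond order 0.27), N7-C9 at 2.30 Å (0.26). How do you classify such a saddle point? Judged by how far the bond changes have come, the transition state is early.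

And the height? The path's own top corresponds to a barrier in electronic energy above the complex of the two partners at B3LYP-D3(BJ)/def2-SVP in the gas phase that comes to 12.6 kcal/mol. A second energy evaluation on the same geometry yields a barrier in electronic energy above the complex of the two partners at ωB97M-V/def2-TZVP//B3LYP-D3(BJ)/def2-SVP in the gas phase that comes to 14.7 kcal/mol.

Which new bond has come further at the top? By the bond orders, at the transition state, C2-C6 and N7-C9 are about equally far along. You can also ask where each one crosses its midpoint: C2-C6 reaches half of its change at 47% of the stretch of the path in which the bonds change, and N7-C9 reaches half of its change at 51% of that stretch.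

Is there a stop on the way? The path runs in one stage.

Finally go to the product end and look at the two new ring bonds once again: at 100% of the stretch of the path in which the bonds change the electronic energy at B3LYP-D3(BJ)/def2-SVP in the gas phase is 40.8 kcal/mol below the complex of the two partners, with C2-C6 at 1.57 Å (bond order 0.95), N7-C9 at 1.57 Å (0.94).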